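Which bonds have to be made and broken here, and between which labelled atoms? Read the step as drawn: `C[C:8](=O)[CH:4](C)C[C:5](=O)[OH:6]>>C[CH:4]1C[C:5]1=O.C[C:8](=O)[OH:6]`. The bonds that change in this step: a carbon-carbon bond forms, a carbon-oxygen bond forms, a carbon-carbon bond breaks and a carbon-oxygen bond breaks; the members of its class, steps that start from one molecule, drawn from two public data sets and recomputed here, share this pattern. Of a structure only the changing bonds, and which of them have an atom in common, decide on membership; 10 non-hydrogen atoms is the largest member's size.

By label, C4-C5 and C8-O6 form, while C4-C8 and C5-O6 break. What is the starting molecule? It is one open chain carrying a ketone and a carboxylic acid. C8 is the ketone carbon: it bears its carbonyl oxygen and a methyl group, and it is bonded to C4. C4 bears one hydrogen, a methyl group and a methylene group besides C8. That methylene group links C4 to C5, the acid carbon, which carries its own carbonyl oxygen and the hydroxyl oxygen O6. How far apart are C4 and C5 in the reactant? Two bonds, through the methylene carbon. At the saddle point C4, C5, O6 and C8 form a ring of four atoms.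

What comes out? Two molecules. One is a cyclopropanone: the new C4-C5 bond closes a three-membered ring with the methylene carbon, C5 is now a ring ketone carbon, and C4 bears a methyl group and a hydrogen. The other is acetic acid: the new C8-O6 bond gives C8 a hydroxyl group.

B3LYP-D3(BJ)/def2-SVP for energies, geometries and harmonic frequencies alike, an ideal gas at 298.15 K and 1 atm; in this class one molecule passes through the saddle point, and barriers count from the minimum at the reactant end of the path. To reach a free energy of activation the electronic barrier is corrected for zero-point energy, for thermal enthalpy and, through minus the temperature times its change, for entropy. The electronic barrier of this step, 95.1 kcal/mol, becomes 92.8 kcal/mol in free energy: the correction amounts to -2.3 kcal/mol. 92 of this class's steps give a median correction of -4.9 kcal/mol; their middle four fifths span -6.5 kcal/mol to -2.4 kcal/mol; the step told here lies over that range. With 4.9 kcal/mol taken off, the electronic barrier met the barrier in free energy within 2.5 kcal/mol in at least four of five counted steps; the same serves for a further step of the class. Here: 90.2 kcal/mol with the median correction, 92.8 kcal/mol by the calculation: 2.6 kcal/mol apart, outside the margin.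

How often such an estimate holds was counted on some computed cases of the class; for further cases it may hold less often.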